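On seeing `C/C=[C:7](/N)[C:3]1=[N:2][CH2:1]1` next to `C/C=[C:7](/N)[CH2:1][N+:2]#[C-:3]`, the forecaster thought of a shift of a carbon atom from one neighbour to the next. The drawn structures set the frame. In the reactant a ring of three atoms holds C1, N2 and C3, and the carbon C7, which carries the amino group and the double bond to the methyl-bearing carbon, hangs on C3. In the product C7 is attached to C1, and C3 is bonded to N2 alone. The bond C1-C7 forms, while C1-C3 breaks and C3-C7 breaks.

The forecaster pictured C1 moving with its bonding pair toward C7. It reasoned that C7 would have to accept electron density and would take on some positive character on the way. The amino group on C7 was thought to support that demand by donation, and the neighbouring alkene carbon was expected to add to it. The forecaster argued that cutting two carbon-carbon bonds while making one should be costly, and that forcing C1 to bridge between C3 and C7 should add to the cost. It expected the donor on C7 to take something off the barrier. For the geometry, the forecaster pictured C1 about midway between its old and its new partner, and it expected C3-C7 to be stretched but still unbroken. The forecaster reasoned that the new bond and both cleavages would progress jointly toward a product of lower energy, so that the saddle point should be central on the path.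

The optimised geometries come next. In the calculation, the path runs in one stage, and the reacting atoms C1, C3 and C7 form a ring of three atoms at the saddle point. The bond that has to form is the natural place to start. The saddle-point structure has C1-C7 measuring 1.97 Å at the transition state, against C1-C7 measuring 1.52 Å at the product end of the path. On this distance, the blind forecast of 2.15 Å for C1-C7 at the transition state was 0.18 Å too long.

The exocyclic bond to C3 is the next to look at. The minimum shows C3-C7 measuring 1.45 Å at the reactant end of the path, and the saddle point shows C3-C7 measuring 1.59 Å at the transition state. The forecast of 1.95 Å for C3-C7 was 0.36 Å too long.

The third side of the triangle is the ring bond. It starts from C1-C3 measuring 1.45 Å at the reactant end of the path and reaches C1-C3 measuring 1.73 Å at the transition state. Of the two bonds that break, C3-C7 at the transition state, 1.59 Å, is shorter than C1-C3, 1.73 Å.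

Lengths alone leave open how much of each change has happened, and bond orders speak to that. Here by bond order is meant the Wiberg bond order in the IAO basis, by charge the IAO charge, at B3LYP-D3(BJ)/def2-SVP. The three sides of the triangle carry a bond order of 0.35 for C1-C7 at the transition state, a bond order of 0.56 for C1-C3 and a bond order of 0.78 for C3-C7. The bond to nitrogen has a bond order of 1.91 for C3-N2. Set against the whole change of each bond, C1-C7 stands at 34% of its change in bond order, C1-C3 stands at 45% of its change in bond order and C3-C7 stands at 27% of its change in bond order. Between the two cleavages, at the transition state, C1-C3 is further along than C3-C7. The spread among the three bonds is expressed by a synchronicity of 0.86 at the transition state. For the triangle as a whole, on average the three forming and breaking bonds stand at 35% of their change in bond order at the transition state. Regarding the place of the saddle point on the path, the blind forecast that the transition state would be central does not hold: this is an early transition state.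

The charges of the three carbon atoms can be followed in the same way. The migrating carbon has -0.19 e on C1 at the reactant end of the path and -0.03 e on C1 at the transition state. The carbon that ends up bonded to nitrogen alone has 0.14 e on C3 at the reactant end of the path and -0.01 e on C3 at the transition state. The receiving carbon has 0.08 e on C7 at the reactant end of the path and 0.12 e on C7 at the transition state.

What remains is the energy. Throughout, energies are given in electronic energy at ωB97M-V/def2-TZVP//B3LYP-D3(BJ)/def2-SVP in the gas phase, unless something else is named, and a barrier is counted from the minimum at the reactant end of the path. The two minima are linked by a -15.1 kcal/mol reaction energy in electronic energy between the minima at the two ends of the path at ωB97M-V/def2-TZVP//B3LYP-D3(BJ)/def2-SVP in the gas phase. Passing through the three-atom triangle costs a barrier of 61.0 kcal/mol in electronic energy above the minimum at the reactant end of the path at ωB97M-V/def2-TZVP//B3LYP-D3(BJ)/def2-SVP in the gas phase. In this quantity, the blind forecast of 38.0 kcal/mol for the barrier in electronic energy above the minimum at the reactant end of the path at ωB97M-V/def2-TZVP//B3LYP-D3(BJ)/def2-SVP in the gas phase was 23.0 kcal/mol too low.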